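Which bonds have to be made and broken in the step `N#Cc1ccc([C:8](=[CH:5]/[CH:1]=[CH2:7])/[CH:10]=[CH:9]\[CH3:3])cc1>>N#Cc1ccc([C:8](/[CH:5]=[CH:1]\[CH3:7])=[CH:10]/[CH:9]=[CH2:3])cc1`, and what is to be allowed for on its barrier? The step drawn here, read from left to right, is a [1,7]-sigmatropic hydrogen shift. The bond to be made is H3-C7 and the bond to be broken is H3-C3. Both ends of that exchange lie on one open chain of seven carbons, which runs C3, C9, C10, C8, C5, C1, C7. In the reactant this chain is a conjugated triene, with double bonds at C9-C10, C8-C5 and C1-C7 and single bonds at C10-C8, C5-C1 and C3-C9. C3 is a methyl carbon: it bears H3 and two further hydrogens. C7 is a terminal methylene carbon bearing two hydrogens. C1, C5, C9 and C10 bear one hydrogen each. C8, the middle atom of the chain, bears no hydrogen; it carries the one substituent, a benzene ring with a cyano group para to C8. No bond of that ring or of the cyano group stands among those that change. Along the chain, C3-C9 rises to a double bond, C10-C8 rises to a double bond and C5-C1 rises to a double bond, while C9-C10 drops to a single bond, C8-C5 drops to a single bond and C1-C7 drops to a single bond. In the product, C7 is the methyl carbon, now bearing the former H3, and C3 is the terminal methylene carbon. Drawn without labels, reactant and product are one compound, the chain read from its other end. Geometries from B3LYP-D3(BJ)/def2-SVP; on them electronic energies in the gas phase, barriers from the reactant at its lowest located minimum. -0.9 kcal/mol: by so much this step's barrier moves from B3LYP/def2-SVP, 21.8 kcal/mol, to B3LYP-D3(BJ)/def2-SVP, 20.9 kcal/mol. Eight of ten of the 210 steps of its class computed alike show a move between -4.8 kcal/mol and -1.0 kcal/mol, with a median of -2.5 kcal/mol: this step lies over the upper end of that span. The barrier at B3LYP/def2-SVP with the class's median added came within 2.3 kcal/mol of the barrier at B3LYP-D3(BJ)/def2-SVP in eight of ten or more of these steps: allow for as much on a next step of the class. This step's own sum, 19.3 kcal/mol, misses its barrier at B3LYP-D3(BJ)/def2-SVP by 1.6 kcal/mol: within the allowance; that allowance is the span's longer side: a step can lie beyond the nearer end of the span and within the allowance; without the median added the miss is 0.9 kcal/mol; this step is one of the 210 steps counted.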